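A: In `COC(=O)C[N+:7](=[CH2:2])[B-:6](F)(F)[CH2:3]/[CH:8]=[CH:9]/C>>COC(=O)C[N:7]([CH2:2][C@H:9](C)[CH:8]=[CH2:3])[B:6](F)F` the bonds to be made and broken are C9-C2, which forms, and C3-B6, which breaks. As drawn, from left to right, this step is a transfer of the allyl group from boron to the imine carbon within the adduct of an allylborane with an imine, over a ring of six, giving an aminoborane.

B: What else changes between the two drawings?

A: C8-C3 rises to a double bond. C9-C8 drops to a single bond. N7-C2 drops to a single bond as well. On the left N7 carries the formal plus charge and B6 the formal minus charge; on the right both are neutral. B6 keeps its two fluorines, N7 keeps the methylene group that bears the ester group, and C9 keeps its methyl group and is a stereocentre on the right.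

B: And the geometries?

A: The saddle point and the minima on both sides were optimised at B3LYP-D3(BJ)/def2-SVP, in the gas phase. At the saddle point the six reacting atoms form a ring in a boat. Every other level is a single point on those same geometries.

B: Three questions stand open, then. How high is the barrier at that level? What does going to each other level do to it? And where does the product stand against the reactant?

A: Unless something else is named, barriers are counted from the reactant at its lowest located minimum and given in electronic energy, in the gas phase, at B3LYP-D3(BJ)/def2-SVP. Take the shifts in turn, one functional after another and, within one functional, one basis set after another.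

B: Which level comes first?

A: Set against B3LYP-D3(BJ)/def2-SVP, B3LYP/6-31G(d)//B3LYP-D3(BJ)/def2-SVP raises the barrier, counted from the reactant at its lowest located minimum, by 3.7 kcal/mol; both barriers are in electronic energy in the gas phase.

B: And M06-2X/6-31G(d)?

A: Set against B3LYP-D3(BJ)/def2-SVP, M06-2X/6-31G(d)//B3LYP-D3(BJ)/def2-SVP raises the barrier, counted from the reactant at its lowest located minimum, by 1.1 kcal/mol; both barriers are in electronic energy in the gas phase.

B: Then the next basis set, M06-2X/6-311+G(d,p)?

A: Set against B3LYP-D3(BJ)/def2-SVP, M06-2X/6-311+G(d,p)//B3LYP-D3(BJ)/def2-SVP raises the barrier, counted from the reactant at its lowest located minimum, by 2.8 kcal/mol; both barriers are in electronic energy in the gas phase.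

B: And M06-2X/def2-TZVP?

A: Set against B3LYP-D3(BJ)/def2-SVP, M06-2X/def2-TZVP//B3LYP-D3(BJ)/def2-SVP raises the barrier, counted from the reactant at its lowest located minimum, by 3.1 kcal/mol; both barriers are in electronic energy in the gas phase.

B: That leaves ωB97X-D/6-311+G(d,p).

A: Set against B3LYP-D3(BJ)/def2-SVP, ωB97X-D/6-311+G(d,p)//B3LYP-D3(BJ)/def2-SVP raises the barrier, counted from the reactant at its lowest located minimum, by 4.1 kcal/mol; both barriers are in electronic energy in the gas phase.

B: Those are the shifts. What are the barriers themselves, in the same order?

A: The step from the reactant to the product has a 12.1 kcal/mol barrier at B3LYP-D3(BJ)/def2-SVP in the gas phase, in electronic energy, above the reactant at its lowest located minimum. Among the single points, the calculation opens with a 15.8 kcal/mol barrier at B3LYP/6-31G(d)//B3LYP-D3(BJ)/def2-SVP in the gas phase, in electronic energy, above the reactant at its lowest located minimum. Next stands a 13.2 kcal/mol barrier at M06-2X/6-31G(d)//B3LYP-D3(BJ)/def2-SVP in the gas phase, in electronic energy, above the reactant at its lowest located minimum. Then comes a 14.9 kcal/mol barrier at M06-2X/6-311+G(d,p)//B3LYP-D3(BJ)/def2-SVP in the gas phase, in electronic energy, above the reactant at its lowest located minimum. After that the step shows a 15.2 kcal/mol barrier at M06-2X/def2-TZVP//B3LYP-D3(BJ)/def2-SVP in the gas phase, in electronic energy, above the reactant at its lowest located minimum. Last comes a 16.2 kcal/mol barrier at ωB97X-D/6-311+G(d,p)//B3LYP-D3(BJ)/def2-SVP in the gas phase, in electronic energy, above the reactant at its lowest located minimum.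

B: Now the reaction energies, in that order again.

A: The step comes out with a -23.8 kcal/mol reaction energy at B3LYP-D3(BJ)/def2-SVP in the gas phase, in electronic energy, between the reactant and the product, each at its lowest located minimum. Beside it stands a -23.4 kcal/mol reaction energy at B3LYP/6-31G(d)//B3LYP-D3(BJ)/def2-SVP in the gas phase, in electronic energy, between the reactant and the product, each at its lowest located minimum. For the three levels that share one functional, the calculation has a -26.6 kcal/mol reaction energy at M06-2X/6-31G(d)//B3LYP-D3(BJ)/def2-SVP in the gas phase, in electronic energy, between the reactant and the product, each at its lowest located minimum, a -25.2 kcal/mol reaction energy at M06-2X/6-311+G(d,p)//B3LYP-D3(BJ)/def2-SVP in the gas phase, in electronic energy, between the reactant and the product, each at its lowest located minimum and a -25.8 kcal/mol reaction energy at M06-2X/def2-TZVP//B3LYP-D3(BJ)/def2-SVP in the gas phase, in electronic energy, between the reactant and the product, each at its lowest located minimum.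

B: And the remaining level?

A: That one has a -26.0 kcal/mol reaction energy at ωB97X-D/6-311+G(d,p)//B3LYP-D3(BJ)/def2-SVP in the gas phase, in electronic energy, between the reactant and the product, each at its lowest located minimum.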